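`COC(=O)C[C@@H]1[C@@H](C)[C@@H:6]2[N:7]=[N:1][C@@:5]1(C(N)=O)[N:8]=[N:9]2`

Start with the bridgeheads. C5 carries a primary amide group and stands next to the carbon that holds the side chain with the methyl ester. C6 carries one hydrogen and stands next to the carbon that holds a methyl group. Two nitrogen bridges span these bridgeheads: N1 and N7 form one, N8 and N9 the other, each drawn with a double bond. The step as drawn is `COC(=O)C[C@@H]1[C@@H](C)[C@@H:6]2[N:7]=[N:1][C@@:5]1(C(N)=O)[N:8]=[N:9]2>>COC(=O)C[C@@H]1[C@@H](C)[CH:6]=[N:7][N:1]=[C:5]1C(N)=O.[N:9]#[N:8]`.

As drawn, from left to right, this step is a retro-Diels-Alder loss of dinitrogen from the bridged adduct of an azine and an alkene or allene.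

What changes? C5-N8 and N9-C6 break, and N8 and N9 leave as dinitrogen. C5-N1 rises to a double bond, C6-N7 rises to a double bond, N8-N9 rises to a triple bond, and N7-N1 drops to a single bond. The remaining molecule is a six-membered ring with two adjacent nitrogens.

How easy should that be? The forecaster reasoned that the bonds should break early and that heterolytic character should be absent. It judged the step easy. Which way should the energy go? The forecaster expected a downhill reaction dominated by dinitrogen formation. It reasoned that the new ring should also gain conjugation.

How high is the barrier, then? Unless the sentence names something else, read every energy as electronic energy at ωB97M-V/def2-TZVP on geometries from B3LYP-D3(BJ)/def2-SVP in the gas phase and every barrier as measured from the reactant at its lowest located minimum. In the calculation the step has a barrier of 8.8 kcal/mol at ωB97M-V/def2-TZVP//B3LYP-D3(BJ)/def2-SVP in the gas phase, in electronic energy, above the reactant at its lowest located minimum. The blind forecast of 15.0 kcal/mol for the barrier in electronic energy above the reactant at its lowest located minimum at ωB97M-V/def2-TZVP//B3LYP-D3(BJ)/def2-SVP in the gas phase turned out 6.2 kcal/mol too high.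

Where does the count begin? The end of the path offers a starting point of its own, and it gives a barrier of 8.8 kcal/mol at ωB97M-V/def2-TZVP//B3LYP-D3(BJ)/def2-SVP in the gas phase, in electronic energy, above the minimum at the reactant end of the path.

What do other levels say about the same saddle point? One set of structures, the saddle point and the minima on both sides as optimised at B3LYP-D3(BJ)/def2-SVP, gives a barrier in electronic energy above the reactant at its lowest located minimum in the gas phase of 6.1 kcal/mol at B3LYP-D3(BJ)/def2-SVP, 5.7 kcal/mol at B3LYP/6-31G(d), 8.5 kcal/mol at M06-2X/6-31G(d), 7.6 kcal/mol at M06-2X/def2-TZVP and 8.8 kcal/mol at ωB97M-V/def2-TZVP. Each can be set against the level of the geometries. With B3LYP-D3(BJ)/def2-SVP as the reference, B3LYP/6-31G(d)//B3LYP-D3(BJ)/def2-SVP moves the barrier, counted from the reactant at its lowest located minimum, by no more than 0.4 kcal/mol, in electronic energy in the gas phase: the two values count as about the same. Next, with B3LYP-D3(BJ)/def2-SVP as the reference, M06-2X/6-31G(d)//B3LYP-D3(BJ)/def2-SVP gives a barrier, counted from the reactant at its lowest located minimum, that is 2.4 kcal/mol higher, in electronic energy in the gas phase. Then, with B3LYP-D3(BJ)/def2-SVP as the reference, M06-2X/def2-TZVP//B3LYP-D3(BJ)/def2-SVP gives a barrier, counted from the reactant at its lowest located minimum, that is 1.5 kcal/mol higher, in electronic energy in the gas phase.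

What does a continuum solvent do to the count? At B3LYP-D3(BJ)/def2-SVP, in electronic energy, a conductor-like polarizable continuum model of toluene in place of the gas phase moves the barrier, counted from the reactant at its lowest located minimum, by 0.6 kcal/mol: the two values count as about the same. Beside it, at B3LYP-D3(BJ)/def2-SVP, in electronic energy, the SMD (solvation model based on density) continuum model of toluene in place of the gas phase moves the barrier, counted from the reactant at its lowest located minimum, by 0.8 kcal/mol: the two values count as about the same. Finally, at B3LYP-D3(BJ)/def2-SVP, in electronic energy, the SMD (solvation model based on density) continuum model of acetonitrile in place of the gas phase raises the barrier, counted from the reactant at its lowest located minimum, by 1.5 kcal/mol.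

Where does the step lead? The step delivers a -41.5 kcal/mol reaction energy at ωB97M-V/def2-TZVP//B3LYP-D3(BJ)/def2-SVP in the gas phase, in electronic energy, between the minima at the two ends of the path. A second figure is a -39.6 kcal/mol reaction energy at B3LYP-D3(BJ)/def2-SVP in the gas phase, in electronic energy, between the minima at the two ends of the path. A third is a -39.9 kcal/mol reaction energy at ωB97M-V/def2-TZVP//B3LYP-D3(BJ)/def2-SVP in the gas phase, in electronic energy, between the separate, relaxed molecules of the two sides. The blind forecast of -50.0 kcal/mol for the reaction energy in electronic energy between the separate, relaxed molecules of the two sides at ωB97M-V/def2-TZVP//B3LYP-D3(BJ)/def2-SVP in the gas phase turned out 10.1 kcal/mol too low.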